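The reaction as drawn is `C[C:5]#[N+:9][O-:8].FC(F)(F)[N:6]=[CH2:7]>>C[C:5]1=[N:9][O:8][CH2:7][N:6]1C(F)(F)F`. In the nitrile oxide a methyl group sits on C5, and O8 stands at the other end of the chain, bonded to N9 alone; in the imine a trifluoromethyl group sits on N6, and C7 is a methylene end with two hydrogens. As drawn, from left to right, this step is a 1,3-dipolar cycloaddition of a nitrile oxide to an imine.

The reacting part of the nitrile oxide is the chain C5, N9, O8. C5 is joined to N9 by a triple bond and N9 to O8 by a single bond, and the formal charges as drawn are plus on N9 and minus on O8. The imine brings two reacting atoms, N6 and C7, joined by a double bond. The carbon of the trifluoromethyl group holds three fluorines, and this group stays on N6 from left to right, as the methyl group stays on C5.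

Two bonds form, and each joins one molecule to the other. C5-N6 is a new bond between the carbon end of the nitrile oxide and the nitrogen of the imine. O8-C7 is a new bond between the oxygen end of the nitrile oxide and the methylene end of the imine. N6-C7 drops to a single bond. C5-N9 is drawn as a triple bond on the left and as a double bond on the right. N9-O8 is drawn as a single bond on both sides. At the saddle point the reacting atoms C5, N6, C7, O8 and N9 form a ring of five atoms.

The product, free of formal charges, has a new five-membered ring, closed by the two new bonds, with C5 bearing the methyl group and a double bond to N9, N6 bearing the trifluoromethyl group, and C7 a methylene between N6 and O8.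

B3LYP-D3(BJ)/def2-SVP for energies, geometries and harmonic frequencies alike, ideal gases at 298.15 K and 1 atm each; in this class two molecules meet at the saddle point, and barriers count from the separated molecules. From electronic to Gibbs free energy a barrier adds three changes: zero-point energy, thermal enthalpy, and entropy times minus the temperature. This reaction's barrier: 5.0 kcal/mol in electronic energy, 17.6 kcal/mol in free energy; the correction is +12.6 kcal/mol. The entropy term alone comes to +12.2 kcal/mol: at the saddle point two molecules move as one unit, and free motion has turned into vibration. 57 reactions counted for the class: a median correction of +13.4 kcal/mol, four in five between +11.7 kcal/mol and +14.5 kcal/mol; here it lies inside that range. Among these reactions a correction of +13.4 kcal/mol brought the electronic barrier to the one in free energy, within a margin of 1.7 kcal/mol, in at least four cases in five. Here: 5.0 kcal/mol plus 13.4 kcal/mol makes 18.4 kcal/mol, against 17.6 kcal/mol computed: 0.8 kcal/mol apart, inside the margin.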